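A: Start with what is drawn: `Cl[C:3](=[CH2:1])/[CH:8]=[CH:5]/COC/[CH:6]=[CH:4]/Cl>>Cl[C:3]1=[CH:8][C@H:5]2COC[C@H:6]2[C@H:4](Cl)[CH2:1]1`. One chlorine sits on C3, inside the four-carbon unit C1, C3, C8, C5. A second chlorine sits on C4, at one end of the C4-C6 double bond. C1 is a bare methylene end. C5 and C6 each carry a methylene group, and those two methylene groups meet at one ether oxygen, so the chain ties both alkene parts into one molecule.

B: And the bonds?

A: C1-C4 forms and C5-C6 forms. C3-C8 rises to a double bond, while C1-C3, C8-C5 and C4-C6 each drop to a single bond.

B: What comes out?

A: The product is `ClC1=C[C@H]2COC[C@H]2[C@H](Cl)C1`, a six-membered ring of carbons fused to a five-membered ring that holds the oxygen. One chlorine stays on the ring double bond, the other on a saturated ring carbon.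

A: The step drawn here, read from left to right, is an intramolecular Diels-Alder reaction.

B: Then what is open? How high is the saddle point, what does "the barrier" mean as we go from one kind of energy to the next, and where does the path end?

A: The ring fusion at the saddle point is cis. Now one convention: energies are given in electronic energy at ωB97M-V/def2-TZVP//B3LYP-D3(BJ)/def2-SVP in the gas phase and a barrier is counted from the reactant at its lowest located minimum, unless something else is named. For this saddle point the calculation finds a barrier that comes to 28.8 kcal/mol above the reactant at its lowest located minimum, in electronic energy at ωB97M-V/def2-TZVP//B3LYP-D3(BJ)/def2-SVP in the gas phase.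

B: Add the zero-point energy.

A: Then the step shows a barrier that comes to 29.5 kcal/mol above the reactant at its lowest located minimum, in electronic energy with zero-point energy at ωB97M-V/def2-TZVP//B3LYP-D3(BJ)/def2-SVP in the gas phase. At B3LYP-D3(BJ)/def2-SVP in the gas phase, electronic energy with zero-point energy in place of electronic energy moves the barrier, counted from the reactant at its lowest located minimum, by 0.7 kcal/mol: the two values count as about the same.

B: Enthalpy next?

A: Here the step has a barrier that comes to 28.2 kcal/mol above the reactant at its lowest located minimum, in enthalpy at ωB97M-V/def2-TZVP//B3LYP-D3(BJ)/def2-SVP in the gas phase. At B3LYP-D3(BJ)/def2-SVP in the gas phase, enthalpy in place of electronic energy moves the barrier, counted from the reactant at its lowest located minimum, by 0.6 kcal/mol: the two values count as about the same.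

B: What exactly is the free energy of activation?

A: It is the difference between the transition state and the reactant in the thermodynamic potential that applies at constant temperature and pressure, the quantity that enters the rate constant of the step.

B: And its value here?

A: The harmonic treatment gives a barrier that comes to 32.6 kcal/mol above the reactant at its lowest located minimum, in free energy (harmonic, 1 atm) at ωB97M-V/def2-TZVP//B3LYP-D3(BJ)/def2-SVP in the gas phase. At B3LYP-D3(BJ)/def2-SVP in the gas phase, free energy (harmonic, 1 atm) in place of electronic energy raises the barrier, counted from the reactant at its lowest located minimum, by 3.8 kcal/mol.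

B: What about the low modes?

A: Treated after Grimme, they give a barrier that comes to 31.5 kcal/mol above the reactant at its lowest located minimum, in free energy (low modes after Grimme, 1 atm) at ωB97M-V/def2-TZVP//B3LYP-D3(BJ)/def2-SVP in the gas phase.

B: And the standard state?

A: Taken to the other standard state, the harmonic treatment has a barrier that comes to 32.6 kcal/mol above the reactant at its lowest located minimum, in free energy (harmonic, 1 M) at ωB97M-V/def2-TZVP//B3LYP-D3(BJ)/def2-SVP in the gas phase. The Grimme treatment then has a barrier that comes to 31.5 kcal/mol above the reactant at its lowest located minimum, in free energy (low modes after Grimme, 1 M) at ωB97M-V/def2-TZVP//B3LYP-D3(BJ)/def2-SVP in the gas phase.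

B: Where does the step lead?

A: The step has a -42.3 kcal/mol reaction energy between the minima at the two ends of the path, in electronic energy at B3LYP-D3(BJ)/def2-SVP in the gas phase. It also has a -45.8 kcal/mol reaction energy between the minima at the two ends of the path, in electronic energy at ωB97M-V/def2-TZVP//B3LYP-D3(BJ)/def2-SVP in the gas phase.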